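In `[H]/N=[C:5](/[N:3]=[N:4]/[H])[CH3:9]>>[H]/N=[C-:5]/[N+:3](=[N:4]/[H])[CH3:9]`, C9-N3 forms and C9-C5 breaks. The class of this step gathers steps that start from one molecule, drawn from two public data sets and recomputed alike, in each of which, as here, a carbon-nitrogen bond forms and a carbon-carbon bond breaks. In the steps of one class the same bonds change and the same ones share an atom; the members have at most 10 non-hydrogen atoms. The reactant is a neutral open chain of three nitrogen atoms and two carbon atoms, with no ring and no formal charge. C5 carries three groups: the methyl carbon C9, an unlabelled nitrogen joined to it by a double bond and bearing one hydrogen, and N3, joined to it by a single bond. N3 has no substituent of its own beyond C5 and N4, to which it is joined by a double bond, and N4 bears one hydrogen. The methyl group is the unit that moves: C9 travels between two atoms that are directly bonded to each other, from the carbon C5 to the neighbouring nitrogen N3. One molecule gives one molecule, and the atom count is the same on both sides. New in the product is the C9-N3 bond, which gives N3 the methyl group and a formal positive charge; with C9-C5 lost, C5 bears only its two nitrogens and a formal negative charge. Electronic energies in the gas phase, barriers from the minimum at the reactant end of the path; both levels on geometries from B3LYP-D3(BJ)/def2-SVP. +0.2 kcal/mol: by so much this step's barrier moves from B3LYP/def2-SVP, 73.5 kcal/mol, to B3LYP-D3(BJ)/def2-SVP, 73.7 kcal/mol. Of its class 297 steps are computed alike: for them that move has a median of -0.3 kcal/mol, and eight of ten lie between -1.0 kcal/mol and +0.4 kcal/mol: this step lies inside that span. The class's median move, -0.3 kcal/mol, is small: what counts on a next step of this class computed alike is the allowance: the barrier at B3LYP/def2-SVP with the median added came within 0.7 kcal/mol of the barrier at B3LYP-D3(BJ)/def2-SVP in eight of ten or more of these steps. If nothing is added, this step's barrier at B3LYP/def2-SVP is 0.2 kcal/mol off the one at B3LYP-D3(BJ)/def2-SVP; adding the median gives 73.2 kcal/mol and leaves 0.5 kcal/mol: within the allowance; for this one step adding the median widens the miss. This step belongs to the 297 steps counted. B3LYP-D3(BJ)/def2-SVP puts this step's barrier too low: on the same geometries ωB97M-V/def2-TZVP gives 82.9 kcal/mol.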